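`N#Cc1ccc(-c2cccc(-[c:4]3[n:8][s:3][c:2](=O)[o:6]3)c2)cc1`

The bonds in question are C4-O6, S3-C2, C4-N8 and C2-O6, in this reaction: `N#Cc1ccc(-c2cccc(-[c:4]3[n:8][s:3][c:2](=O)[o:6]3)c2)cc1>>N#Cc1ccc(-c2cccc([C:4]#[N+:8][S-:3])c2)cc1.O=[C:2]=[O:6]`. The step drawn here, read from left to right, is a loss of carbon dioxide from a 1,3,4-oxathiazol-2-one to a nitrile sulfide.

The starting molecule is neutral and has three rings in a row. At one end, a benzene ring carries a cyano group. Para to the cyano group, that ring is joined to a second benzene ring. Meta to that link, the second benzene ring carries the five-membered heterocycle, attached through C4. Going round the heterocycle from C4, one meets N8, S3, C2 and O6, and O6 is bonded back to C4. C4 bears the aryl group and no hydrogen. N8 has only its two ring neighbours, C4 and S3, and S3 has only N8 and C2. C2 is bonded to three heteroatoms: S3, O6 and a carbonyl oxygen that carries no label.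

Two ring bonds break: C4-O6 and S3-C2. These two bonds divide the ring into two pieces. One piece holds C2 and O6, with the carbonyl oxygen still on C2. The other holds C4, N8 and S3, still attached to the aryl group. No bond forms between atoms that were unbonded in the reactant, and one molecule gives two.

C2-O6 rises to a double bond, and C2 now bears two doubly bonded oxygens as carbon dioxide. In the other product the heterocycle is gone: C4 and N8 are joined by a triple bond, N8 bears a formal positive charge, and S3 is a terminal atom with a formal negative charge, bonded to N8 alone. Both benzene rings and the cyano group are drawn the same on both sides.

Both barriers count from the reactant at its lowest located minimum, at B3LYP-D3(BJ)/def2-SVP, with geometries and harmonic frequencies of that level, as an ideal gas at 298.15 K and 1 atm; in this class one molecule passes through the saddle point. The Gibbs free energy of activation is the electronic barrier plus the changes in zero-point energy and thermal enthalpy, plus the entropy term, which is minus the temperature times the change in entropy. This reaction's barrier: 34.2 kcal/mol in electronic energy, 30.9 kcal/mol in free energy; the correction is -3.3 kcal/mol. One molecule keeps its translation and nearly all its rotation: the entropy term alone comes to -1.7 kcal/mol. 197 reactions counted for the class: a median correction of -3.4 kcal/mol, four in five between -4.0 kcal/mol and -2.9 kcal/mol; here it lies inside that range. Taking 3.4 kcal/mol off the electronic barrier of each of these reactions gave the one in free energy to within 0.6 kcal/mol in at least four cases in five: the margin to keep. 34.2 kcal/mol less 3.4 kcal/mol leaves 30.8 kcal/mol; computed: 30.9 kcal/mol; the gap, 0.1 kcal/mol, lies inside the margin. This step's electronic barrier is better taken from ωB97M-V/def2-TZVP, which on the same geometries gives 41.8 kcal/mol.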